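`[N-:4]=[N+:9]=[O:6].CC(=O)OCC[C:1]#[CH:5]`

The ring in which the bonds change holds five atoms, N4, N9 and O6 of the nitrous oxide `[N-]=[N+]=O` and C1 and C5 of the alkyne `C#CCCOC(C)=O`, and the reaction as drawn is `[N-:4]=[N+:9]=[O:6].CC(=O)OCC[C:1]#[CH:5]>>CC(=O)OCC[c:1]1[o:6][n:9][n:4][cH:5]1`. As drawn, from left to right, this step is a 1,3-dipolar cycloaddition of nitrous oxide to an alkyne. In nitrous oxide, N4 and O6 are the two ends of a three-atom unit, and N9 lies between them, bonded to both; the formal negative charge stands on N4 and the formal positive charge on N9. In the alkyne, C1 and C5 are the two carbons of the triple bond. C5 carries a hydrogen, and C1 carries a two-carbon chain that ends in the ester group. Two bonds form, O6-C1 and N4-C5. Each joins one end of the three-atom unit to one carbon of the triple bond, so the five atoms close into a ring. The drawing fixes which end meets which carbon: oxygen O6 goes to the substituted carbon C1, and nitrogen N4 goes to the carbon C5 with its hydrogen. In the drawn product, O6 is bonded to N9, N9 to N4, N4 to C5, C5 to C1 and C1 to O6, while the chain and its ester group stand outside the ring.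

Height and position of the transition state lie outside what a drawing gives, and for these the discussion turns to the calculation. As a matter of convention, unless something else is named, barriers are counted from the complex of the two partners and given in electronic energy, in the gas phase, at B3LYP-D3(BJ)/def2-SVP. Likewise, bond orders are Wiberg bond orders in the IAO basis.

Where on the path does the transition state lie? The transition state lies at 32% of the stretch of the path in which the bonds change. The bonds to look at are O6-C1 and N4-C5. The point at 32% of the stretch of the path in which the bonds change has an electronic energy at B3LYP-D3(BJ)/def2-SVP in the gas phase of 26.3 kcal/mol above the complex of the two partners, with 2.17 Å for O6-C1 (bond order 0.26), 2.02 Å for N4-C5 (0.39).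

How high is the barrier? The calculation gives a barrier of 26.3 kcal/mol above the complex of the two partners, in electronic energy at B3LYP-D3(BJ)/def2-SVP in the gas phase. Beside it stands a barrier of 30.7 kcal/mol above the complex of the two partners, in electronic energy at ωB97M-V/def2-TZVP//B3LYP-D3(BJ)/def2-SVP in the gas phase.

How is this transition state to be classed, as early or as late? Early or late is judged here by the bond orders: on average the two forming bonds have come 26% of their way at the transition state (early under 40%, late over 60%), which makes it early; the place on the way, in per cent of the stretch, is a second measure. The path runs in one stage.

The two new bonds O6-C1 and N4-C5 remain the ones to look at. The point at 99% of the stretch of the path in which the bonds change has an electronic energy at B3LYP-D3(BJ)/def2-SVP in the gas phase of 34.0 kcal/mol below the complex of the two partners, with 1.42 Å for O6-C1 (bond order 1.08), 1.40 Å for N4-C5 (1.22). From the point at 99% of that stretch the energy has 8.9 kcal/mol yet to fall to the minimum at the product end of the path. The calculation finds a reaction energy that comes to -42.9 kcal/mol between the minima at the two ends of the path, in electronic energy at B3LYP-D3(BJ)/def2-SVP in the gas phase.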